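`[N-:3]=[N+:5]=[O:6].C/[CH:9]=[CH:1]/CC#N>>C[C@@H:9]1[O:6][N:5]=[N:3][C@H:1]1CC#N`

`[N-:3]=[N+:5]=[O:6].C/[CH:9]=[CH:1]/C1OCCO1>>C[C@H:9]1[O:6][N:5]=[N:3][C@@H:1]1C1OCCO1`

Taken from left to right as drawn, each of the two reactions is a 1,3-dipolar cycloaddition of nitrous oxide to an alkene.

The cyanomethyl member and the 1,3-dioxolan-2-yl member share their reacting atoms and one left-hand partner, nitrous oxide, drawn as the chain N3, N5, O6 with a negative formal charge on N3 and a positive one on N5. The second molecule on the left of each is an alkene, with a double bond between C1 and C9, and C9 bears a methyl group. The right-hand side of each is a single molecule, a ring of five atoms running O6, N5, N3, C1, C9. Two bonds stand there that the left-hand side lacks: O6-C9 and N3-C1 form. No link between atoms is gone, but two double bonds are: O6-N5 drops to a single bond, and C9-C1 drops to a single bond. The formal charges are absent on the right. The changed group stands directly on C1, an atom whose bonds change, on both sides. In the cyanomethyl member C1 bears a methylene carbon carrying the cyano group. In the 1,3-dioxolan-2-yl member C1 bears the carbon between the two oxygen atoms of the dioxolane ring.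

Both reaction energies are defined alike: the difference between the separate, relaxed molecules of the two sides, with the left-hand side subtracted; structures are not part of the comparison: reactants and products are those of B3LYP-D3(BJ)/def2-SVP, and so are the harmonic frequencies; a difference of 1.0 kcal/mol or less is too close to call; above that, the lower reaction energy is the more negative or less positive one; only the kind of energy changes; level and medium stay B3LYP-D3(BJ)/def2-SVP and the gas phase; in the free energies the temperature is 298.15 K and each molecule is an ideal gas at 1 atm; a product that is one molecule has less free motion than the two reactants had, and only the free energy counts that loss of entropy.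

The cyanomethyl member's reaction energy in electronic energy amounts to -8.0 kcal/mol, the 1,3-dioxolan-2-yl member's to -10.9 kcal/mol; the two differ by 2.9 kcal/mol, with the 1,3-dioxolan-2-yl member the lower.

For the reaction energy in free energy the calculation returns 6.1 kcal/mol for the cyanomethyl member and 3.7 kcal/mol for the 1,3-dioxolan-2-yl member; the two differ by 2.4 kcal/mol, with the 1,3-dioxolan-2-yl member the lower.

The 1,3-dioxolan-2-yl member's reaction energy less the cyanomethyl member's equals the energy of an exchange on paper, in which the 1,3-dioxolan-2-yl member's reaction runs forwards and the cyanomethyl member's backwards.

The cyanomethyl member's reaction energy shifts by +14.1 kcal/mol between electronic energy and free energy; the 1,3-dioxolan-2-yl member's shifts by +14.6 kcal/mol; the difference was -2.9 kcal/mol and becomes -2.4 kcal/mol: a change of 0.5 kcal/mol.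

In this class, where 242 pairs of 211 reactions are counted, 0.4 kcal/mol is the median size of a difference's change, 14.5 kcal/mol that of a reaction energy's shift; in eight pairs out of ten the change is 0.9 kcal/mol or less; a lower member can be named in electronic energy in 177 pairs: in free energy the same member is lower in 162, the other in none, and the call is too close in 15; this pair is one of the pairs counted for the class.

If a further pair from the class is to be judged, carry the difference in electronic energy over unchanged; eight times out of ten the difference in free energy lies within 0.9 kcal/mol of that; of the 177 ranked pairs the ranking survives in 162; a difference changes by 0.4 kcal/mol in the median, a reaction energy on its own shifts by 14.5 kcal/mol: at least twice as much; the counts compare one setting with the other and give no verdict on the harmonic treatment.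

This pair: a change of 0.5 kcal/mol in the difference, within the 0.9 kcal/mol that covers eight pairs in ten; the 1,3-dioxolan-2-yl member stays the lower member, in electronic energy and in free energy.

How often such an estimate holds was counted on some computed cases of the class; for further cases it may hold less often.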